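`[NH:6]=[NH+:5][NH-:2].CO[CH:4]=[CH2:3]`

The ring of atoms in which the bonds change takes in N2, N5, N6, C3 and C4 of this reaction: `[NH:6]=[NH+:5][NH-:2].CO[CH:4]=[CH2:3]>>CO[C@H:4]1[NH:2][NH:5][NH:6][CH2:3]1`. The step drawn here, read from left to right, is a 1,3-dipolar cycloaddition of an azimine to an alkene.

The azimine `[NH:6]=[NH+:5][NH-:2]` is a chain of three nitrogens, N6, N5 and N2 in that order. A double bond joins N6 to N5, and a single bond joins N5 to N2. Each of the three nitrogens bears one hydrogen, and the chain has no other substituent. N5, the middle atom, carries a formal positive charge, N2 carries a formal negative charge, and N6 carries no formal charge, which leaves the molecule neutral overall. The alkene `CO[CH:4]=[CH2:3]` is methyl vinyl ether. C3 is its methylene end, with two hydrogens. C4 bears one hydrogen and a methoxy group, attached through the oxygen, and the methyl group stands on that oxygen. Among the reacting atoms, C4 alone bears a substituent other than hydrogen.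

Two bonds form. N6-C3 is a new bond between the uncharged end of the nitrogen chain and the methylene end of the alkene. N2-C4 is a new bond between the negatively charged end of the chain and the carbon that bears the methoxy group. N6-N5 drops to a single bond, and C3-C4 drops to a single bond. N5-N2 is drawn as a single bond on both sides of the reaction. The product `CO[C@H:4]1[NH:2][NH:5][NH:6][CH2:3]1` is a saturated ring of five atoms with no formal charge. Its three adjacent nitrogens each keep their one hydrogen, C3 is a methylene group in the ring, and C4 keeps its hydrogen and its methoxy group and is drawn as a stereocentre of defined configuration.

At the saddle point the reacting atoms form a ring of five atoms, and the shape is exo. N6-C3 and N2-C4 form in the same step. A path leads down from that saddle point to both ends, and the question put to it is how far these two bonds have come at the saddle point.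

Energies are electronic, at B3LYP-D3(BJ)/def2-SVP in the gas phase, counted from the complex of the two partners; how far a bond has come means the share made of its change in Wiberg bond order between the path's two ends. The barrier comes to 18.7 kcal/mol, the reaction energy to -28.3 kcal/mol. The saddle point has N6-C3 at 2.08 Å (bond order 0.45) and N2-C4 at 2.20 Å (bond order 0.37). At the saddle point the two forming bonds have come 40% of their way on the mean; its class, 45 steps computed alike, has a median of 39%, with eight of ten from 35% to 41%: this step lies at the upper edge of that span. These steps split at their median reaction energy, -26.9 kcal/mol: the more downhill half has its saddle points at a median of 38%, the other half at 40%: in this class the bonds have come less far at the saddle points of the more downhill steps; this step is of the more downhill half. Its class beside two others computed alike, in the order of their median reaction energies; each gives that median and the median of how far the bonds have come at the saddle points: a 1,3-dipolar cycloaddition of an azomethine imine to an alkyne, 57 steps: -58.7 kcal/mol, 24%; this step's class, 45 steps: -26.9 kcal/mol, 39%; a 1,5-electrocyclisation of a vinyldiazo compound to a 3H-pyrazole, 58 steps: -2.4 kcal/mol, 41%. At the more reliable ωB97M-V/def2-TZVP the median reaction energy for the 1,5-electrocyclisation of a vinyldiazo compound to a 3H-pyrazole would be about -9 kcal/mol in place of -2.4 kcal/mol.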